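`C[C:9](C)(CC#N)[C:4](=O)[N:1]=[N+:5]=[N-:7]>>C[C:9](C)(CC#N)[N:1]=[C:4]=O.[N:5]#[N:7]`

`C[Si](C)(C)O[C:9](C)(C)[C:4](=O)[N:1]=[N+:5]=[N-:7]>>C[Si](C)(C)O[C:9](C)(C)[N:1]=[C:4]=O.[N:5]#[N:7]`

Taken from left to right as drawn, each of the two reactions is a Curtius rearrangement.

One group on C9 separates the two reactions: the cyanomethyl member carries a cyanomethyl group there, joined through its methylene carbon, and the trimethylsiloxy member carries a trimethylsiloxy group, joined through its oxygen. On the left-hand side of each reaction stands one molecule, an acyl azide: C9 is bonded to the carbonyl carbon C4, and C4 to the azide chain of N1, N5 and N7. On the right-hand side stand two molecules, an isocyanate and a nitrogen molecule. The isocyanate holds C9, N1 and C4, and the nitrogen molecule is N5 and N7. The same bonds change in both members. C9-N1 is a new bond on the right-hand side. C9-C4 is gone, and N1-N5 is gone. C4-N1 rises to a double bond, and N5-N7 rises to a triple bond. C9 is itself an atom whose bonds change, and the varied group sits directly on it on both sides. On the left-hand side that group is two bonds from C4 and three from N1; on the right-hand side it is two bonds from N1 and three from C4.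

Right-hand side less left-hand side, taken between the separate, relaxed molecules of the two sides: that is either member's reaction energy; the four reaction energies are electronic energies, computed at B3LYP-D3(BJ)/def2-SVP; the same structures, those optimised in the gas phase, are used in both media; two reaction energies within 1.0 kcal/mol of each other are too close to call; otherwise the more negative one is named as the lower.

In the gas phase the cyanomethyl member shows a reaction energy of -45.4 kcal/mol, the trimethylsiloxy member one of -48.6 kcal/mol; the trimethylsiloxy member's reaction energy is the lower of the two, by 3.2 kcal/mol.

In a conductor-like polarizable continuum model of acetonitrile, -45.1 kcal/mol is computed as the reaction energy of the cyanomethyl member, -48.5 kcal/mol as that of the trimethylsiloxy member; the trimethylsiloxy member's reaction energy is the lower of the two, by 3.4 kcal/mol.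

Subtracting the cyanomethyl member's reaction energy from the trimethylsiloxy member's gives the energy of a formal exchange: the trimethylsiloxy member's reaction forwards, the cyanomethyl member's backwards.

From the gas phase to the conductor-like model of acetonitrile, +0.3 kcal/mol is the shift of the cyanomethyl member's reaction energy and +0.1 kcal/mol that of the trimethylsiloxy member's; the difference was -3.2 kcal/mol and becomes -3.4 kcal/mol: a change of 0.2 kcal/mol.

For this class the count runs over 297 pairs, which draw on 203 reactions: by size, reaction energies shift by 0.6 kcal/mol in the median and differences change by 0.4 kcal/mol; eight in ten differences change by no more than 0.9 kcal/mol; a lower member is named in the gas phase in 148 pairs; in the conductor-like model of acetonitrile that member stays lower in 124, gives way in none, and the call is too close in 24; this pair was itself counted for the class.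

For one more pair from the class, the difference in the gas phase is kept as the estimate in the conductor-like model of acetonitrile, with 0.9 kcal/mol either way covering eight cases out of ten; the lower member stays the lower in 124 of 148 pairs that can be ranked; single reaction energies are shifted more, but less than twice as much: 0.6 kcal/mol against 0.4 kcal/mol in the median; the counts compare one setting with the other and give no verdict on the continuum model.

The rule, applied to this pair, misses by 0.2 kcal/mol, within the 0.9 kcal/mol allowed; and the trimethylsiloxy member keeps the lower reaction energy from the gas phase to the conductor-like model of acetonitrile.

How often such an estimate holds was counted on some computed cases of the class; for further cases it may hold less often.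

On the same geometries the more reliable ωB97M-V/def2-TZVP gives gas-phase reaction energies of -54.5 kcal/mol for the cyanomethyl member and -58.6 kcal/mol for the trimethylsiloxy member.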